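Which groups sit at the reacting carbons? In `Cl[C:6]1=[CH:2][CH2:4]O[CH2:9]1`, a dihydrofuran ring, the ring oxygen has the methylene carbons C4 and C9 as its two neighbours. C4 carries H4 and one further hydrogen, and its other ring neighbour is the alkene carbon C2. C9 carries H9 and one further hydrogen, and its other ring neighbour is C6, the alkene carbon that bears the chlorine.

What stands on the other side? The right side holds two molecules: the chlorofuran `Cl[c:6]1[cH:2][cH:4]o[cH:9]1` and dihydrogen, `[H][H]`.

The step drawn here, read from left to right, is a loss of dihydrogen from a five-membered ring (a 1,4-elimination across the ring).

Which bonds change? The new bond is H4-H9, between one hydrogen from each methylene carbon. H4-C4 breaks, and C9-H9 breaks. With the furan ring drawn in alternating bonds, C4-C2 rises to a double bond, C6-C9 rises to a double bond, and C2-C6 drops to a single bond.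

Each reaction energy is taken between the separate, relaxed molecules of the two sides; all energies are electronic energies in the gas phase; the geometries come from B3LYP-D3(BJ)/def2-SVP and stay the same at both levels.

From B3LYP/def2-SVP to B3LYP-D3(BJ)/def2-SVP this step's reaction energy goes from 13.7 kcal/mol to 15.1 kcal/mol, a shift of +1.4 kcal/mol.

Over 210 counted steps of this class, the median shift is +1.7 kcal/mol, with eight of ten between +1.4 kcal/mol and +2.1 kcal/mol; this step, one of those counted, lies at the lower end of that span.

On a further step of the class, add 1.7 kcal/mol to its reaction energy at B3LYP/def2-SVP to estimate the one at B3LYP-D3(BJ)/def2-SVP, give or take 0.4 kcal/mol, as far as that span reaches from the median; the margin tells how well the one level can stand in for the other in this class, not how accurate either is.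

Applied to this step, the rule turns 13.7 kcal/mol into 15.4 kcal/mol (plus 1.7 kcal/mol); at B3LYP-D3(BJ)/def2-SVP the calculation gives 15.1 kcal/mol; the difference, 0.3 kcal/mol, is inside the margin.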